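`CC(C)(C)[C:7](=[O:4])[CH:6](O)[OH:1]`

How large is the gap between the barriers of this step from two kinds of calculation on one set of geometries, where does the step stand in its class, and what is to be allowed for on a next step?

As drawn, C7 is a ketone carbon with O4 double-bonded to it and a tert-butyl group on it, and the neighbouring C6 bears H6, the hydroxyl group O1-H1 and a second hydroxyl group: `CC(C)(C)[C:7](=[O:4])[CH:6](O)[OH:1]>>CC(C)(C)[CH:7]([OH:4])[C:6](O)=[O:1]`. The steps classed with this one are steps that start from one molecule, taken from two public data sets and computed anew; they share one pattern of bonds with it: a carbon-hydrogen bond forms, a hydrogen-oxygen bond forms, a carbon-hydrogen bond breaks, a hydrogen-oxygen bond breaks, a carbon-oxygen single bond becomes a double bond and a carbon-oxygen double bond becomes a single bond. In the steps of one class the same bonds change and the same ones share an atom; the members have at most 10 non-hydrogen atoms.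

The reactant is a ketone with a geminal diol carbon next to its carbonyl group, and both hydrogens that change partners belong to the diol end. C6-H6 breaks and C7-H6 forms; O1-H1 breaks and O4-H1 forms. H6 passes from carbon to carbon, H1 from oxygen to oxygen. C6-O1 rises to a double bond and C7-O4 drops to a single bond. At the saddle point the reacting atoms form a ring of six atoms: C6, H6, C7, O4, H1 and O1. The product is a hydroxy acid: C6 is now the carbon of a carboxylic acid group, and C7 bears the former H6 and the new hydroxyl group.

Geometries from B3LYP-D3(BJ)/def2-SVP; on them electronic energies in the gas phase, barriers from the minimum at the reactant end of the path. At B3LYP-D3(BJ)/def2-SVP this step's barrier is 39.6 kcal/mol, at ωB97M-V/def2-TZVP 41.6 kcal/mol: a move by +2.0 kcal/mol. That move has a median of +3.2 kcal/mol in its class (80 steps computed alike) and runs from +1.9 kcal/mol to +5.4 kcal/mol in eight of ten: this step lies inside that span. Take the barrier at B3LYP-D3(BJ)/def2-SVP of a next step computed alike and add the median of its class; the barrier at ωB97M-V/def2-TZVP should lie within 2.2 kcal/mol of that: the sum lay that near in eight of ten or more of the steps counted. Taken as it is, this step's barrier at B3LYP-D3(BJ)/def2-SVP misses the one at ωB97M-V/def2-TZVP by 2.0 kcal/mol; with the median added the sum reads 42.8 kcal/mol and misses by 1.2 kcal/mol: within the allowance. This step belongs to the 80 steps counted.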